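`CC(C)/[CH:7]=[S+:3]/[O-:5].C[C:1](C)=[CH:8]C(F)(F)F`

The ring in which the bonds change has five atoms, C7, S3 and O5 from one partner and C1 and C8 from the other, in the step `CC(C)/[CH:7]=[S+:3]/[O-:5].C[C:1](C)=[CH:8]C(F)(F)F>>CC(C)[C@H:7]1[S:3][O:5][C@H:8](C(F)(F)F)[C:1]1(C)C`. The step drawn here, read from left to right, is a 1,3-dipolar cycloaddition of a sulfine (a thiocarbonyl oxide) to an alkene.

The sulfine `CC(C)/[CH:7]=[S+:3]/[O-:5]` is a chain of three atoms: C7 carries an isopropyl group and one hydrogen and is drawn double-bonded to S3, S3 bears a formal positive charge, and O5, bonded to S3, bears a formal negative charge. S3 is the middle atom of this chain, and C7 and O5 are its two ends, the atoms that the alkene must bridge. The alkene `C[C:1](C)=[CH:8]C(F)(F)F` has C1, carrying two methyl groups, drawn double-bonded to C8, which carries one hydrogen and the trifluoromethyl group.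

The new bond C7-C1 links the carbon end of the sulfine to the alkene carbon with the two methyl groups, and the new bond O5-C8 links the oxygen end to the alkene carbon with the trifluoromethyl group. C7-S3 drops to a single bond, and C1-C8 drops to a single bond. S3 takes on no new partner in the drawing. In the product `CC(C)[C@H:7]1[S:3][O:5][C@H:8](C(F)(F)F)[C:1]1(C)C` S3 stays bonded to both C7 and O5, the formal charges are gone, and C7 and C8 are drawn with defined stereochemistry. The path followed is the exo one, with the trifluoromethyl group as the reference group. Along the path the bonds change in one stage.

Barriers are counted from the complex of the two partners; unless something else is named they are given in electronic energy, in the gas phase, at B3LYP-D3(BJ)/def2-SVP. Bond orders are Wiberg bond orders in the IAO basis.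

The pairs to watch are C7 with C1 and O5 with C8. In the calculation, at 2% of the stretch of the path in which the bonds change the electronic energy at B3LYP-D3(BJ)/def2-SVP in the gas phase is 9.8 kcal/mol above the complex of the two partners, with C7-C1 at 2.72 Å (bond order 0.05), O5-C8 at 2.51 Å (0.06).

Where on the path does the transition state lie? The transition state comes at 49% of the stretch of the path in which the bonds change. Judged by how far the bond changes have come, the transition state is early.

Which lengths and bond orders do C7-C1 and O5-C8 have at that saddle point? At 49% of the stretch of the path in which the bonds change the electronic energy at B3LYP-D3(BJ)/def2-SVP in the gas phase is 21.0 kcal/mol above the complex of the two partners, with C7-C1 at 2.21 Å (bond order 0.39), O5-C8 at 2.08 Å (0.36).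

How high is the transition state? The calculation gives a barrier of 21.0 kcal/mol in electronic energy above the complex of the two partners at B3LYP-D3(BJ)/def2-SVP in the gas phase. Beside it stands a barrier of 29.1 kcal/mol in electronic energy above the complex of the two partners at ωB97M-V/def2-TZVP//B3LYP-D3(BJ)/def2-SVP in the gas phase.

Turn again to C7-C1 and O5-C8: at 98% of the stretch of the path in which the bonds change the electronic energy at B3LYP-D3(BJ)/def2-SVP in the gas phase is 15.8 kcal/mol below the complex of the two partners, with C7-C1 at 1.69 Å (bond order 0.92), O5-C8 at 1.54 Å (0.91). At 98% of that stretch the path is not yet at its end: the energy there lies 11.9 kcal/mol above the minimum at the product end of the path. The step has a -27.7 kcal/mol reaction energy in electronic energy between the minima at the two ends of the path at B3LYP-D3(BJ)/def2-SVP in the gas phase. The def2-SVP basis is too small for the bonds of oxidised sulfur. This step's reaction energy is better taken from ωB97M-V/def2-TZVP, which on the same geometries gives -22.8 kcal/mol.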